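The 1,3-dioxolan-2-yl member: `C[N+:6](C)([O-:4])[CH2:7]/[CH:5]=[CH:9]/C1OCCO1>>C[N:6](C)[O:4][C@@H:9](C1OCCO1)[CH:5]=[CH2:7]`. The cyclopropyl member: `C[N+:6](C)([O-:4])[CH2:7]/[CH:5]=[CH:9]/C1CC1>>C[N:6](C)[O:4][C@@H:9](C1CC1)[CH:5]=[CH2:7]`.

The two reactions shown share their class: either one, taken from left to right as drawn, is a [2,3]-Meisenheimer rearrangement of an allylic amine oxide.

The one change between the two structures is the group on C9: the 1,3-dioxolan-2-yl member carries a 1,3-dioxolan-2-yl group there, the cyclopropyl member a cyclopropyl group. The dioxolanyl group is a five-membered ring holding two oxygens, joined through the carbon between them; the cyclopropyl group is a three-membered ring of carbons. On the left-hand side of both members stands an amine oxide: N6 carries a positive charge and O4 a negative one. N6 is bonded to the methylene carbon C7, C7 to C5, and C5 by a double bond to C9. On the right-hand side both charges are gone. In both members C9-O4 forms and C7-N6 breaks, C5-C7 rises to a double bond, and C9-C5 drops to a single bond. That leaves C7 as a terminal methylene and makes C9 a stereocentre. The changed group sits directly on C9 on each side: on the left on a carbon of the double bond, on the right on the carbon bearing O4. It stands on an atom whose bonds change.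

Right-hand side less left-hand side, taken between the reactant and the product, each at its lowest located minimum: that is either member's reaction energy; only the level changes; the reaction energies stay electronic and in the gas phase; a difference of 1.0 kcal/mol or less is too close to call; above that, the lower reaction energy is the more negative or less positive one; structures are not part of the comparison: reactants and products are those optimised at B3LYP-D3(BJ)/def2-SVP for both levels.

The reaction energies at B3LYP/def2-SVP are -19.0 kcal/mol (the 1,3-dioxolan-2-yl member) and -15.5 kcal/mol (the cyclopropyl member); the 1,3-dioxolan-2-yl member's reaction energy is the lower of the two, by 3.5 kcal/mol.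

The 1,3-dioxolan-2-yl member's reaction energy at B3LYP-D3(BJ)/def2-SVP amounts to -16.5 kcal/mol, the cyclopropyl member's to -14.2 kcal/mol; the two differ by 2.3 kcal/mol, with the 1,3-dioxolan-2-yl member the lower.

The difference, the cyclopropyl member's reaction energy less the 1,3-dioxolan-2-yl member's, is what a formal exchange would cost or give: the cyclopropyl member's reaction forwards together with the 1,3-dioxolan-2-yl member's backwards.

The 1,3-dioxolan-2-yl member's reaction energy shifts by +2.5 kcal/mol between B3LYP/def2-SVP and B3LYP-D3(BJ)/def2-SVP; the cyclopropyl member's shifts by +1.3 kcal/mol; the difference was +3.5 kcal/mol and becomes +2.3 kcal/mol: a change of 1.2 kcal/mol.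

From 81 reactions of this class 128 pairs were formed and counted: this change of level shifts a reaction energy by 2.2 kcal/mol and the difference within a pair by 0.6 kcal/mol, median sizes; in eight pairs out of ten the difference changes by at most 1.2 kcal/mol; a lower member can be named at B3LYP/def2-SVP in 86 pairs: at B3LYP-D3(BJ)/def2-SVP the same member is lower in 72, the other in none, and the call is too close in 14; the pairs counted for the class include this pair.

If a pair is a new one of this class, take the difference at B3LYP-D3(BJ)/def2-SVP to be its value at B3LYP/def2-SVP: within 1.2 kcal/mol of that value eight times out of ten; in 72 of the 86 ranked pairs the lower member stays the same; single reaction energies are shifted at least twice as much, 2.2 kcal/mol against 0.6 kcal/mol in the median; the 1.2 kcal/mol reflects how the differences scatter, not how accurate either level is.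

This pair's own difference changes by 1.2 kcal/mol between the two settings, within the rule's 1.2 kcal/mol; the ranking is the same both times: the 1,3-dioxolan-2-yl member lies lower at B3LYP/def2-SVP and at B3LYP-D3(BJ)/def2-SVP.

How often such an estimate holds was counted on some computed cases of the class; for further cases it may hold less often.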